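`Br[C:3]#[N+:2][O-:1].C[C:9](C1CC1)=[CH2:4]`

Five atoms make up the ring in which the bonds change: O1, N2, C3, C4 and C9. A sceptic trusts that only once the drawing shows it: `Br[C:3]#[N+:2][O-:1].C[C:9](C1CC1)=[CH2:4]>>C[C@:9]1(C2CC2)[O:1][N:2]=[C:3](Br)[CH2:4]1`. As drawn, from left to right, this step is a 1,3-dipolar cycloaddition of a nitrile oxide to an alkene.

Check it atom by atom. On the left, O1 is bonded to N2 and N2 to C3; N2 carries the positive formal charge, O1 the negative one, and C3 bears the bromine. C3-N2 is drawn as a triple bond. In the other molecule C4 is a methylene end, joined by a double bond to C9, and C9 bears a methyl group and a cyclopropyl group. The only ring drawn on this side is that cyclopropyl ring, of three carbons. On the right, C3 is bonded to C4 and O1 to C9, so the five atoms close into a ring. Two bonds form, C3-C4 and O1-C9. C4-C9 drops to a single bond, and C3-N2 stands as a double bond on the right. The bromine stays on C3; the methyl and cyclopropyl groups stay on C9. Energies and the path are matters for the calculation.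

Two conventions need stating. Here the level is B3LYP-D3(BJ)/def2-SVP in the gas phase, energies are told in electronic energy and a barrier is measured from the complex of the two partners, save where something else is named. The bond orders are of Wiberg's kind, in the IAO basis.

Where does the transition state lie? The transition state is reached at 22% of the stretch of the path in which the bonds change. Check C3-C4 and O1-C9 at that spot: 22% into the stretch of the path in which the bonds change, the electronic energy at B3LYP-D3(BJ)/def2-SVP in the gas phase stands at 10.8 kcal/mol above the complex of the two partners; C3-C4 is 2.28 Å long (bond order 0.24), O1-C9 is 2.55 Å long (0.14).

How high is the climb, then? The calculation finds a barrier that comes to 10.8 kcal/mol above the complex of the two partners, in electronic energy at B3LYP-D3(BJ)/def2-SVP in the gas phase. Beside it stands a barrier that comes to 14.0 kcal/mol above the complex of the two partners, in electronic energy at ωB97M-V/def2-TZVP//B3LYP-D3(BJ)/def2-SVP in the gas phase.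

And how much of their change in bond order have C3-C4 and O1-C9 made at the transition state? The two forming bonds have made 20% of their change in bond order at the transition state, on average: by that measure (under 40% early, over 60% late) it is early; where it lies on the way, in per cent of the stretch, is another measure. The path runs in one stage.

What do C3-C4 and O1-C9 look like at a point further along the path? 77% into the stretch of the path in which the bonds change, the electronic energy at B3LYP-D3(BJ)/def2-SVP in the gas phase stands at 22.0 kcal/mol below the complex of the two partners; C3-C4 is 1.58 Å long (bond order 0.94), O1-C9 is 1.98 Å long (0.60). The path goes on beyond the point at 77% of that stretch: the energy there is still 24.1 kcal/mol above the minimum at the product end of the path. The step has a -46.1 kcal/mol reaction energy between the minima at the two ends of the path, in electronic energy at B3LYP-D3(BJ)/def2-SVP in the gas phase. With the geometries unchanged, a better level, ωB97M-V/def2-TZVP, gives this step a reaction energy of -55.6 kcal/mol.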